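`Clc1ccc([NH2+:9][BH3-:5])cc1.C[N:1]=[CH2:2]`

N9 carries a para-chlorophenyl group, the hydrogen H9, a second hydrogen and the boron B5, and B5 carries H5 and two further hydrogens. In the other partner a methyl group sits on N1, and C2 is an unsubstituted methylene end. The step as drawn is `Clc1ccc([NH2+:9][BH3-:5])cc1.C[N:1]=[CH2:2]>>Clc1ccc([NH:9][BH2:5])cc1.C[NH:1][CH3:2]`. As drawn, from left to right, this step is a transfer of two hydrogens from an amine borane to an imine. Between the two sides H9-N9 and B5-H5 break, H9-N1 and H5-C2 form, and C2-N1 drops to a single bond.

The forecaster pictured a single cyclic transition state with H5 moving to C2 and H9 moving to N1. The forecaster reasoned that hydridic H5 and protic H9 would suit the electrophilic C2 and the basic N1. The forecaster argued that this match should keep the barrier down, and it thought that partial bond breaking at boron would add to it. The forecaster reasoned that converting the carbon-nitrogen double bond into single bonds to hydrogen would be strongly downhill. It thought that the weak dative nitrogen-boron bond would cost little to trade for a conjugated aminoborane. A clearly exothermic reaction should result.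

The setting, unless another is named: electronic energy, ωB97M-V/def2-TZVP//B3LYP-D3(BJ)/def2-SVP, the gas phase, with a barrier measured from the separated molecules. The calculation finds a barrier that comes to 8.6 kcal/mol in electronic energy above the separated molecules at ωB97M-V/def2-TZVP//B3LYP-D3(BJ)/def2-SVP in the gas phase. The blind forecast of 19.0 kcal/mol for the barrier in electronic energy above the separated molecules at ωB97M-V/def2-TZVP//B3LYP-D3(BJ)/def2-SVP in the gas phase turned out 10.4 kcal/mol too high. The next kind of energy brings a barrier that comes to 7.6 kcal/mol in electronic energy with zero-point energy above the separated molecules at ωB97M-V/def2-TZVP//B3LYP-D3(BJ)/def2-SVP in the gas phase. The enthalpy of activation is the enthalpy difference between the transition state and the reactants: the electronic energy difference plus zero-point and thermal energy. For this quantity the step shows a barrier that comes to 7.0 kcal/mol in enthalpy above the separated molecules at ωB97M-V/def2-TZVP//B3LYP-D3(BJ)/def2-SVP in the gas phase. Free energy then yields a barrier that comes to 20.0 kcal/mol in free energy (harmonic, 1 atm) above the separated molecules at ωB97M-V/def2-TZVP//B3LYP-D3(BJ)/def2-SVP in the gas phase. The barrier, counted from the separated molecules, rises by 11.4 kcal/mol when free energy (harmonic, 1 atm) takes the place of electronic energy at B3LYP-D3(BJ)/def2-SVP in the gas phase. The treatment of low modes leads to a barrier that comes to 20.3 kcal/mol in free energy (low modes after Grimme, 1 atm) above the separated molecules at ωB97M-V/def2-TZVP//B3LYP-D3(BJ)/def2-SVP in the gas phase. The standard state is the remaining choice, and it brings a barrier that comes to 18.1 kcal/mol in free energy (harmonic, 1 M) above the separated molecules at ωB97M-V/def2-TZVP//B3LYP-D3(BJ)/def2-SVP in the gas phase. Both choices at once yield a barrier that comes to 18.4 kcal/mol in free energy (low modes after Grimme, 1 M) above the separated molecules at ωB97M-V/def2-TZVP//B3LYP-D3(BJ)/def2-SVP in the gas phase.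

The reactant end of the path is the complex of the two partners, a starting point of its own. From this minimum the calculation arrives at a barrier that comes to 20.3 kcal/mol in electronic energy above the complex of the two partners at ωB97M-V/def2-TZVP//B3LYP-D3(BJ)/def2-SVP in the gas phase. The same starting point carries a barrier that comes to 17.1 kcal/mol in enthalpy above the complex of the two partners at ωB97M-V/def2-TZVP//B3LYP-D3(BJ)/def2-SVP in the gas phase. It also carries a barrier that comes to 20.4 kcal/mol in free energy (harmonic, 1 atm) above the complex of the two partners at ωB97M-V/def2-TZVP//B3LYP-D3(BJ)/def2-SVP in the gas phase. The gap between the two zeros has a figure of its own. Counted from the complex of the two partners the barrier in electronic energy at B3LYP-D3(BJ)/def2-SVP in the gas phase is 15.4 kcal/mol higher than counted from the separated molecules. Keep basis-set superposition in mind: with a double-zeta basis, partners that sit close use each other's basis functions, so the complex and the saddle point both come out a few kcal/mol too low relative to the separated molecules.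

The step ends with a -27.2 kcal/mol reaction energy in electronic energy between the minima at the two ends of the path at ωB97M-V/def2-TZVP//B3LYP-D3(BJ)/def2-SVP in the gas phase. The path also shows a -26.9 kcal/mol reaction energy in electronic energy between the minima at the two ends of the path at B3LYP-D3(BJ)/def2-SVP in the gas phase. The two sides have a -33.6 kcal/mol reaction energy in electronic energy between the separate, relaxed molecules of the two sides at ωB97M-V/def2-TZVP//B3LYP-D3(BJ)/def2-SVP in the gas phase. The blind forecast of -27.0 kcal/mol for the reaction energy in electronic energy between the separate, relaxed molecules of the two sides at ωB97M-V/def2-TZVP//B3LYP-D3(BJ)/def2-SVP in the gas phase turned out 6.6 kcal/mol too high.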